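`[N-:3]=[N+:4]=[O:7].CC(=O)O[C:9]1=[CH:1]CCCC1`

The ring of atoms in which the bonds change has five members at the saddle point: N3, N4 and O7 from one partner, C1 and C9 from the other, in the reaction `[N-:3]=[N+:4]=[O:7].CC(=O)O[C:9]1=[CH:1]CCCC1>>CC(=O)O[C@:9]12CCCC[C@H:1]1[O:7][N:4]=[N:3]2`. The step drawn here, read from left to right, is a 1,3-dipolar cycloaddition of nitrous oxide to an alkene.

One partner, `[N-:3]=[N+:4]=[O:7]`, is nitrous oxide, a chain of three atoms with N4 in the middle. As drawn, N3 at one end carries the formal negative charge, N4 carries the formal positive charge, and O7 at the other end carries none. N3-N4 and O7-N4 are both drawn as double bonds.

The other partner, `CC(=O)O[C:9]1=[CH:1]CCCC1`, is the acetate ester of an enol: a carbon ring of six atoms with one double bond, C1-C9. The two alkene carbons differ in what they bear. C9 carries the acetoxy group through its ester oxygen, is joined to a ring methylene and has no hydrogen. C1 carries one hydrogen and is likewise joined to a ring methylene. The acetoxy group therefore stands directly on one of the two alkene carbons and next to the other. The remaining ring methylenes stand outside the bonds that change.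

Reading across the arrow, two bonds form. O7-C1 joins the oxygen end of the chain to the carbon that bears the hydrogen, and N3-C9 joins the nitrogen end to the carbon that bears the acetoxy group. O7-N4 drops to a single bond, and C1-C9 drops to a single bond. N3-N4 is drawn double on both sides of the arrow, and the drawing of the product carries no formal charges.

In the product, `CC(=O)O[C@:9]12CCCC[C@H:1]1[O:7][N:4]=[N:3]2`, the atoms C9, N3, N4, O7 and C1 make up a ring that shares the C1-C9 bond with the carbon ring. C9 now bears the acetoxy group, N3, C1 and a ring methylene. C1 bears its hydrogen, O7, C9 and a ring methylene. Both carbons are drawn with a defined configuration. The path from the saddle point was followed down to both ends.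

How far a bond has come means the share that it has made of its change in Wiberg bond order between the path's two ends; energies are electronic, at B3LYP-D3(BJ)/def2-SVP, in the gas phase, counted from the complex of the two partners. 29.9 kcal/mol is the barrier, -6.0 kcal/mol the reaction energy. The saddle point has O7-C1 at 2.09 Å (bond order 0.33) and N3-C9 at 2.04 Å (bond order 0.40). On the mean the two forming bonds have come 39% of their way at the saddle point; the 71 steps of its class computed alike show a median of 42%, eight of ten between 39% and 46%: this step lies at the lower edge of that span, within a point of its end. Of these steps the half with a reaction energy of +0.9 kcal/mol or under has its saddle points at a median of 40%, the other half at 44%: in this class the bonds have come less far at the saddle points of the steps with the lower reaction energies; this step is of the half with the lower reaction energies. The 87 classes computed alike, cut in three by their median reaction energies: in the most downhill third (-107.9 kcal/mol to -31.5 kcal/mol) the classes' saddle points lie at a median of 27%, in the middle third at 39%, in the third at the uphill end (-9.5 kcal/mol to +39.7 kcal/mol) at 51%; this step's class, at +0.9 kcal/mol, is of the last third; for related steps textbooks know this direction, the more downhill the earlier the saddle point, as the Hammond postulate. Eight of ten or more of the steps of this step's class keep within 4 points of its median; allow for as much on a next step of the class; less far the lower that next step's reaction energy. For steps of this kind the more reliable ωB97M-V/def2-TZVP puts the reaction energy about 6 kcal/mol lower than B3LYP-D3(BJ)/def2-SVP does, which would make it about -12 kcal/mol for this step. At ωB97M-V/def2-TZVP the median reaction energy for this step's class would be about -5 kcal/mol in place of +0.9 kcal/mol, so over half of the steps counted for it are downhill, not uphill.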